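`C/[N:4]=[C:1](C)/[CH:7]=[C:5](/C)[O:3][C:6](=O)c1ccoc1>>C[N:4](/[C:1](C)=[CH:7]\[C:5](C)=[O:3])[C:6](=O)c1ccoc1`

`CC[C:6](=O)[O:3]/[C:5](C)=[CH:7]\[C:1](C)=[N:4]\C>>CC[C:6](=O)[N:4](C)/[C:1](C)=[CH:7]\[C:5](C)=[O:3]`

The two reactions drawn here belong to one class: read from left to right, each is a 1,5-shift of an acyl group from oxygen to nitrogen.

The 3-furyl member and the ethyl member share one backbone. N4 carries a methyl group and is double-bonded to C1. C1 carries a methyl group and is joined to C7, a carbon with one hydrogen. C7 is double-bonded to C5, which carries a methyl group and is joined to O3. O3 is bonded to C6, a carbonyl carbon, so each reactant is an enol ester with an imine nitrogen at the other end of the chain.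

In both reactions, N4-C6 forms and O3-C6 breaks. C1-C7 rises to a double bond, and C5-O3 rises to a double bond. N4-C1 drops to a single bond, and C7-C5 drops to a single bond.

The one group that differs is attached to C6: a 3-furyl group in the 3-furyl member, an ethyl group in the ethyl member. C6 is the atom that gains the bond to N4 and loses the bond to O3, so the changed group stands directly on a reacting atom. The furan ring of the 3-furyl group has five atoms, four carbons and one oxygen.

Each product is a tertiary amide. Its nitrogen, N4, carries the methyl group, C6 and C1. C1 is double-bonded to C7, and C5 is a ketone carbon with O3 as its oxygen.

The geometries come from B3LYP-D3(BJ)/def2-SVP for both kinds of energy, the harmonic frequencies from the same level; gaps of 1.0 kcal/mol or less are left uncalled; all barriers here come from one level, B3LYP-D3(BJ)/def2-SVP, in the gas phase; the zero of both barriers is the reactant at its lowest located minimum; a zero-point-corrected energy holds the electronic energy and the zero-point energy of the harmonic vibrations.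

In electronic energy, the 3-furyl member has a barrier of 6.8 kcal/mol and the ethyl member one of 5.3 kcal/mol; the ethyl member's is the lower by 1.5 kcal/mol.

The 3-furyl member's barrier stands at 6.7 kcal/mol and the ethyl member's at 5.4 kcal/mol in the zero-point-corrected energy; the ethyl member's is the lower by 1.3 kcal/mol.

Between electronic energy and the zero-point-corrected energy the two barriers move by -0.1 kcal/mol (the 3-furyl member) and +0.1 kcal/mol (the ethyl member); with its sign, as the ethyl member's barrier less the 3-furyl member's, the gap reads -1.5 kcal/mol and then -1.3 kcal/mol: a move of 0.2 kcal/mol.

Taking the counted pairs of the class together, 171 pairs of 150 reactions, a gap moves by 0.1 kcal/mol in the median where a barrier moves by 0.2 kcal/mol (sizes alone), and by 0.3 kcal/mol or less in eight pairs of ten; among the 104 pairs with a called gap in electronic energy the order is the same in the zero-point-corrected energy for 100, the other way round for none and too close to call for 4; this pair is among those counted.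

If a further pair of this class is in question, the estimate of the gap in the zero-point-corrected energy is the gap in electronic energy, to within 0.3 kcal/mol in eight cases of ten; a barrier by itself moves by 0.2 kcal/mol in the median, at least twice as far as a gap (0.1 kcal/mol); these numbers leave aside how near the harmonic treatment comes to the truth.

For this pair the gap's move is 0.2 kcal/mol: within the 0.3 kcal/mol of eight in ten; the order of the two holds, with the ethyl member the lower in electronic energy as in the zero-point-corrected energy.

How often such an estimate holds was counted on some computed cases of the class; for further cases it may hold less often.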